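In `C1OC[C:2]12[O:7][CH2:4]2` the carbon C2 is shared by two rings: a four-membered ring holding one oxygen and a three-membered ring made of C2, O7 and C4. C2 carries no hydrogen; its four neighbours are the two methylene groups of the four-membered ring, O7 and C4. C4 is a methylene carbon bonded to C2 and O7, and H4 is one of its two hydrogens. In the product `C1OC[CH:2]1[O+:7]=[CH-:4]` the four-membered ring is unchanged, and the chain O7, C4 hangs from C2 through the oxygen alone. The whole step is `C1OC[C:2]12[O:7][CH2:4]2>>C1OC[CH:2]1[O+:7]=[CH-:4]`. Reading the two drawings against each other, C4-C2 breaks, C4-H4 breaks, and C2-H4 forms, so H4 passes from C4 to the neighbouring C2 while the three-membered ring opens. C4-O7, drawn single in the reactant, rises to a double bond in the product, where O7 bears a formal positive charge and C4 a formal negative one. At the saddle point, three of the four named atoms form a ring, and a bond that changes lies outside it.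

The geometries of the saddle point and of the minima on both sides were optimised at B3LYP-D3(BJ)/def2-SVP; every other level enters as a single point on those structures. How high is the barrier of this step, and how does the number differ from one level to the next? As a convention, barriers are counted from the minimum at the reactant end of the path; unless something else is named they are given in electronic energy, in the gas phase, at B3LYP-D3(BJ)/def2-SVP. For the barrier itself, keeping the structures of the saddle point and of the minima on both sides as B3LYP-D3(BJ)/def2-SVP gave them, the barrier in electronic energy above the minimum at the reactant end of the path in the gas phase is 81.5 kcal/mol at B3LYP-D3(BJ)/def2-SVP, 82.0 kcal/mol at B3LYP/def2-SVP, 81.0 kcal/mol at M06-2X/def2-TZVP and 79.4 kcal/mol at ωB97M-V/def2-TZVP.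

What does the product cost relative to the reactant? The geometry's own level yields a reaction energy of 47.1 kcal/mol in electronic energy between the minima at the two ends of the path at B3LYP-D3(BJ)/def2-SVP in the gas phase. Next comes a reaction energy of 47.2 kcal/mol in electronic energy between the minima at the two ends of the path at B3LYP/def2-SVP//B3LYP-D3(BJ)/def2-SVP in the gas phase. The third level returns a reaction energy of 49.3 kcal/mol in electronic energy between the minima at the two ends of the path at M06-2X/def2-TZVP//B3LYP-D3(BJ)/def2-SVP in the gas phase, and the fourth a reaction energy of 46.9 kcal/mol in electronic energy between the minima at the two ends of the path at ωB97M-V/def2-TZVP//B3LYP-D3(BJ)/def2-SVP in the gas phase.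

The shifts of the barrier come next, in the same order of levels. For the dispersion term, at B3LYP-D3(BJ)/def2-SVP, in electronic energy, the D3(BJ) dispersion term moves the barrier, counted from the minimum at the reactant end of the path, by 0.4 kcal/mol, which counts as about the same. Set against B3LYP-D3(BJ)/def2-SVP, M06-2X/def2-TZVP//B3LYP-D3(BJ)/def2-SVP moves the barrier, counted from the minimum at the reactant end of the path, by 0.6 kcal/mol, which counts as about the same, both in electronic energy in the gas phase. Set against B3LYP-D3(BJ)/def2-SVP, ωB97M-V/def2-TZVP//B3LYP-D3(BJ)/def2-SVP lowers the barrier, counted from the minimum at the reactant end of the path, by 2.1 kcal/mol, both in electronic energy in the gas phase.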